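`CO[CH:1]=[C:8]=O.CC(C(C)C)=[C:5]=[O:4]`

A methoxy group and a hydrogen sit on C1 of methoxyketene in `CO[CH:1]=[C:8]=O.CC(C(C)C)=[C:5]=[O:4]>>CO[C@H:1]1[C:8](=O)[O:4]/[C:5]1=C(\C)C(C)C`, and C1 is double-bonded to C8, the central ketene carbon, which also carries a doubly bonded oxygen. The partner is a ketene as well: its central carbon C5 is double-bonded to O4 on one side and, on the other, to a carbon bearing a methyl group and an isopropyl group. Each partner thus offers a central carbon with two double bonds, and neither C8 nor C5 carries a hydrogen. The product as drawn tells which double bond of each partner takes part. Going round its ring, C1 is bonded to C5, C5 to O4, O4 to C8, and C8 back to C1, so the ring has four atoms. The carbonyl group at C8 stands next to the ring oxygen O4, which makes this ring a lactone. Methoxyketene brings its carbon-carbon double bond into the ring, and the other ketene brings its carbon-oxygen double bond. Two bonds form: C1-C5 joins the end carbon of methoxyketene to the central carbon of its partner, and C8-O4 joins the central carbon of methoxyketene to the oxygen of its partner. C1-C8 drops to a single bond, and C5-O4 drops to a single bond. The remaining double bonds stay as they are. The oxygen on C8 is now the carbonyl oxygen of the lactone, and the double bond from C5 to the carbon with the methyl and isopropyl groups now stands outside the ring. C1 keeps its methoxy group and its hydrogen; with C5 and C8 as its other two neighbours, it is a stereocentre, drawn with one configuration. All four bond changes belong to the same step.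

Each number in a solvent rests on single points at the gas-phase geometries, in electronic energy at B3LYP-D3(BJ)/def2-SVP, and is set against the gas phase; the barrier is counted from the complex of the two partners; up to 0.5 kcal/mol counts as about the same. The calculation finds for this step a barrier of 17.5 kcal/mol in the gas phase. In acetonitrile the conductor-like model lowers the barrier by 0.1 kcal/mol and SMD lowers it by 0.5 kcal/mol: both count as about the same as in the gas phase. In toluene the conductor-like model lowers the barrier by 0.1 kcal/mol and SMD lowers it by 0.4 kcal/mol: both count as about the same as in the gas phase. In the conductor-like model the barrier comes out about the same in acetonitrile and in toluene: 0.0 kcal/mol apart. By charge is meant the IAO charge. The labelled atoms as drawn are C1 and C8 of methoxyketene and C5 and O4 of its partner; at them C1-C5 and C8-O4 form, while C1-C8 and C5-O4 drop to single bonds. At the transition state the labelled atoms bear about as much charge, signs aside, as at the reactant end of the path. Take 100 steps computed alike whose labelled atoms bear about as much charge, signs aside, at the transition state: acetonitrile in the conductor-like model lowers the barrier in 51 of them, leaves it about the same in 33 and raises it in 16; this step is among the 33 with about the same barrier; in SMD acetonitrile leaves this step's barrier about the same.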